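Let us start with what the forecaster could see, and what not. It could see the two drawn molecules, the product, the list of bonds that change, and the method. It could see no energy, no length, no bond order. We put the same drawing on the board: `[CH:5]#[N+:1][CH2-:8].C[C:7]1=[CH:3]C1>>C[C@@:7]12C[C@@H:3]1[CH:5]=[N:1][CH2:8]2`. To name things, partner A is `[CH:5]#[N+:1][CH2-:8]`, which bears N1, C5 and C8, and partner B is `C[C:7]1=[CH:3]C1`, which bears C3 and C7. In partner A the nitrogen N1 carries a formal positive charge and stands between two carbon ends, the methine carbon C5 and the methylene carbon C8, which carries the formal negative charge. In partner B a three-membered ring holds a double bond between C3 and C7; C7 bears the methyl group and C3 bears a hydrogen. Two bonds form. C5-C3 forms between the methine end and the carbon with the hydrogen. C8-C7 forms between the methylene end and the carbon with the methyl group. The product is a five-membered ring fused to the three-membered one.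

Now the reasoning from the drawing alone. The forecaster pictured partner A as a highly energetic species with a very high-lying occupied orbital. It reasoned that the small ring of partner B would be eager to give up its double bond. From these two things the forecaster expected an exceptionally easy addition, and it expected the climb from the separated molecules to be small. The forecaster argued that such an easy and strongly energy-releasing ring closure should have a transition state that looks like the reactants. On the two new bonds, the forecaster thought that they would not be equivalent. It reasoned that C3 would be the open and better accepting end, since the methyl group should push electron density toward C3, but it mistook the effect of such a push, which would make C3 more electron-rich, not a better acceptor. It reasoned that C7 should be delayed, since that carbon already bears the methyl group and would become quaternary. The forecaster concluded that C5-C3 should be the shorter contact at the transition state, and that C8-C7 should be the longer one.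

We turn to the calculation, and we begin with geometry. The optimised saddle point has a single imaginary frequency of 375i cm-1, and in that mode both new bonds move: C5-C3 makes up 45% of the stretching of the two forming bonds in the imaginary mode, and C8-C7 makes up 55% of the stretching of the two forming bonds in the imaginary mode. We go to the methine end and find C5-C3 measuring 2.50 Å at the transition state. For this contact, the forecast of 2.25 Å for C5-C3 is 0.25 Å shorter than the calculated value. At the methylene end the same structure has C8-C7 measuring 2.52 Å. The forecast of 2.55 Å for C8-C7 is 0.03 Å longer than the calculated value and counts as a hit. Side by side on the board, C5-C3 at the transition state, 2.50 Å, and C8-C7, 2.52 Å, are about the same.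

How far have these bonds come? A word on definitions before we answer: bond orders are Wiberg bond orders in the IAO basis and charges are IAO charges, at B3LYP-D3(BJ)/def2-SVP. In these terms C5-C3 has made 19% of its change in bond order at the transition state, and C8-C7 has made 18% of its change in bond order. The double bond of partner B stands at a C3-C7 bond order of 1.67. Along the whole way, along the path C8-C7 and C5-C3 change together. As to where the saddle point lies on the path, the blind forecast that the transition state would be early holds: the transition state is early.

Finally the energies, and here we fix the convention once: barriers are counted from the separated molecules; unless something else is named they are given in electronic energy, in the gas phase, at ωB97M-V/def2-TZVP//B3LYP-D3(BJ)/def2-SVP. We look at what the climb is made of at the level of the geometry: the 7.5 kcal/mol of electronic energy to distort partner A, the 4.9 kcal/mol of electronic energy to distort partner B and the electronic interaction energy of -9.5 kcal/mol between them add up to the barrier of 2.9 kcal/mol in electronic energy above the separated molecules at B3LYP-D3(BJ)/def2-SVP in the gas phase. On the other side of the saddle point the product lies at a reaction energy of -100.6 kcal/mol in electronic energy between the separate, relaxed molecules of the two sides at ωB97M-V/def2-TZVP//B3LYP-D3(BJ)/def2-SVP in the gas phase. With the refined energies the calculation arrives at a barrier in electronic energy above the separated molecules at ωB97M-V/def2-TZVP//B3LYP-D3(BJ)/def2-SVP in the gas phase that comes to 5.2 kcal/mol. On that height, the blind forecast of 5.0 kcal/mol for the barrier in electronic energy above the separated molecules at ωB97M-V/def2-TZVP//B3LYP-D3(BJ)/def2-SVP in the gas phase lies 0.2 kcal/mol under the calculated value and counts as a hit.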